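`c1ccc([C:5]#[N+:2][CH2-:7])cc1.C[C:8]#[C:6]c1ccoc1>>C[C:8]1=[C:6](c2ccoc2)[C:5](c2ccccc2)=[N:2][CH2:7]1`

`[CH:5]#[N+:2][CH2-:7].C[C:8]#[C:6]c1ccoc1>>C[C:8]1=[C:6](c2ccoc2)[CH:5]=[N:2][CH2:7]1`

Read from left to right, both reactions drawn here are of one class: each is a 1,3-dipolar cycloaddition of a nitrile ylide to an alkyne.

The single change between the two structures is the group on C5: the phenyl member has a phenyl ring there, and the hydrogen member has a hydrogen atom. Everything else in the two starting pairs is the same. Each nitrile ylide reacts through a chain of three atoms, C5, N2 and C7. C5 is triple-bonded to N2, which bears a formal plus charge, and C7 is a methylene end with a formal minus charge. The alkyne is one and the same molecule in both members. Its C6 and C8 are joined by a triple bond, C8 carries a methyl group, and C6 carries a furan ring, attached through a ring carbon that has no bond to the ring oxygen.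

In both members two new bonds form, C5-C6 and C7-C8, and no bond breaks as drawn. C6-C8 is a double bond in the product. The changed group sits directly on C5, an atom that gains a bond in the reaction.

Each product is an uncharged five-membered ring made of C5, N2, C7, C8 and C6. In it, C5 is double-bonded to N2, and C7 is a methylene linking N2 and C8. The methyl group stays on C8 and the furan ring on C6. C5 keeps its phenyl ring in the phenyl member and its hydrogen atom in the hydrogen member.

A gap is called only where it is larger than 1.0 kcal/mol; for either member a barrier is the height above the separated molecules; the geometries come from B3LYP-D3(BJ)/def2-SVP for both levels; the barriers are given in electronic energy, in the gas phase.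

At B3LYP-D3(BJ)/def2-SVP one finds a barrier of 7.1 kcal/mol for the phenyl member and of 10.2 kcal/mol for the hydrogen member; the phenyl member's is the lower by 3.1 kcal/mol.

The phenyl member comes to a barrier of 8.7 kcal/mol at B3LYP-D3(BJ)/def2-TZVP, the hydrogen member to one of 11.6 kcal/mol: the phenyl member has the lower barrier, by 2.9 kcal/mol.

The barriers move by +1.6 kcal/mol for the phenyl member and by +1.4 kcal/mol for the hydrogen member between B3LYP-D3(BJ)/def2-SVP and B3LYP-D3(BJ)/def2-TZVP: the gap (the hydrogen member's barrier less the phenyl member's) goes from +3.1 kcal/mol to +2.9 kcal/mol and so moves by 0.2 kcal/mol.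

Over 136 counted pairs, made of 153 reactions of this class, the median size of a barrier's move is 1.6 kcal/mol, that of a gap's move 0.3 kcal/mol; 0.6 kcal/mol or less is the move of eight gaps in ten; counted over the 99 pairs whose gap is called at B3LYP-D3(BJ)/def2-SVP: the same order at B3LYP-D3(BJ)/def2-TZVP in 87, the other order in none, too close to call in 12; this pair is one of those counted.

With a further pair of the class in view, the gap at B3LYP-D3(BJ)/def2-SVP stands for the gap at B3LYP-D3(BJ)/def2-TZVP, give or take 0.6 kcal/mol in eight cases of ten; against a gap's 0.3 kcal/mol, a barrier's own median move is 1.6 kcal/mol: twice as much or more; these numbers leave aside how near either level comes to the truth.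

The gap of this pair moves by 0.2 kcal/mol, which lies within the 0.6 kcal/mol that covers eight cases of ten; the phenyl member has the lower barrier at B3LYP-D3(BJ)/def2-SVP and at B3LYP-D3(BJ)/def2-TZVP alike: the order holds.

How often such an estimate holds was counted on some computed cases of the class; for further cases it may hold less often.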